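`[cH:4]1[cH:8][n:7][n:10][cH:9][n:11]1.C/[CH:3]=[CH:2]/[N+](=O)[O-]>>C[C@@H:3]1[C@H:8]2[CH:4]=[N:11][C@H:9]([N:10]=[N:7]2)[C@H:2]1[N+](=O)[O-]`

`[cH:4]1[cH:8][n:7][n:10][cH:9][n:11]1.CO/[CH:2]=[CH:3]/C>>CO[C@H:2]1[C@@H:9]2[N:10]=[N:7][C@@H:8]([CH:4]=[N:11]2)[C@@H:3]1C`

Taken from left to right as drawn, each of the two reactions is a Diels-Alder reaction of an azine with an alkene or allene.

The nitro member and the methoxy member share their azine, a six-membered ring running C4, C8, N7, N10, C9, N11, and in each the azine stands on the left-hand side beside an alkene whose double bond joins C3 and C2, with a methyl group on C3. The right-hand side of each holds a single molecule, a bicycle with C8 and C9 as bridgeheads, linked by three two-atom bridges: N7-N10, C4-N11 and C3-C2. That molecule has two bonds that the left-hand side lacks, C8-C3 and C9-C2, the same two in both members. No bond is lost outright between any two atoms. C3-C2 drops to a single bond. In the azine ring, C4-C8, C8-N7, N10-C9 and C9-N11 each drop to a single bond, and N7-N10 and C4-N11 each rise to a double bond. The one group that is changed sits on C2: the nitro member carries a nitro group there, bonded through its nitrogen, and the methoxy member a methoxy group, bonded through its oxygen. C2 is itself one of the atoms whose bonds change, and the group stands on it on both sides of each reaction; on the right-hand side the bridgehead C9 is its neighbour.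

Only the level changes; the reaction energies stay electronic and in the gas phase; structures are not part of the comparison: reactants and products are those optimised at B3LYP-D3(BJ)/def2-SVP for both levels; right-hand side less left-hand side, taken between the separate, relaxed molecules of the two sides: that is either member's reaction energy; a difference of 1.0 kcal/mol or less is too close to call; above that, the lower reaction energy is the more negative or less positive one.

Taken at B3LYP-D3(BJ)/def2-SVP, the reaction energy is -12.6 kcal/mol in the nitro member's case and -10.8 kcal/mol in the methoxy member's, so that the nitro member lies 1.8 kcal/mol lower.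

At B3LYP-D3(BJ)/def2-TZVP, -6.5 kcal/mol is computed as the reaction energy of the nitro member, -5.8 kcal/mol as that of the methoxy member; the two differ by 0.7 kcal/mol: too close to call.

Run the methoxy member's reaction forwards and the nitro member's backwards, on paper: the energy of that exchange is the methoxy member's reaction energy less the nitro member's.

On going from B3LYP-D3(BJ)/def2-SVP to B3LYP-D3(BJ)/def2-TZVP the reaction energy of the nitro member shifts by +6.1 kcal/mol, the one of the methoxy member by +5.0 kcal/mol; the difference reads +1.8 kcal/mol at B3LYP-D3(BJ)/def2-SVP and +0.7 kcal/mol at B3LYP-D3(BJ)/def2-TZVP and so changes by 1.1 kcal/mol.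

For 319 counted pairs from 277 reactions of the class, this change of level shifts a reaction energy by 5.9 kcal/mol and the difference within a pair by 0.6 kcal/mol, median sizes; in eight pairs out of ten the difference changes by at most 1.2 kcal/mol; of 233 pairs with a lower member at B3LYP-D3(BJ)/def2-SVP, that member is still the lower at B3LYP-D3(BJ)/def2-TZVP in 206, the other one in none, and the call is too close in 27; this pair was itself counted for the class.

Given a further pair from this class, take the difference as it stands at B3LYP-D3(BJ)/def2-SVP and use that value at B3LYP-D3(BJ)/def2-TZVP: eight pairs out of ten stay within 1.2 kcal/mol; in 206 of the 233 ranked pairs the lower member stays the same; one reaction energy alone shifts by 5.9 kcal/mol in the median, at least double the 0.6 kcal/mol of a difference; the 1.2 kcal/mol reflects how the differences scatter, not how accurate either level is.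

The rule, applied to this pair, misses by 1.1 kcal/mol, within the 1.2 kcal/mol allowed; and a ranking is possible at B3LYP-D3(BJ)/def2-SVP (the nitro member lower) but not at B3LYP-D3(BJ)/def2-TZVP.

How often such an estimate holds was counted on some computed cases of the class; for further cases it may hold less often.

On the same geometries the more reliable ωB97M-V/def2-TZVP gives reaction energies of -16.5 kcal/mol for the nitro member and -15.3 kcal/mol for the methoxy member.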